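A: On seeing `[H]/N=[CH:5]/[NH:8]/[C:2](N)=[C:9](\C)N>>[H]/N=[CH:5]/[C@:9](C)(N)/[C:2](N)=[N:8]/[H]`, the forecaster thought of a shift of C5 from N8 to C9 across the N8-C2-C9 unit.

B: What can be read off the drawing before any reasoning starts?

A: C9-C5 forms and N8-C5 breaks. C2 keeps its amino group. C9 carries a methyl group and an amino group, and in the product `[H]/[N:8]=[C:2](\N)[C@@:9](C)(N)/[CH:5]=N/[H]` it has four single bonds. The reacting atoms C5, N8, C2 and C9 make a ring of four atoms at the transition state.

B: How did the forecaster get from that ring to a barrier?

A: The forecaster reasoned that the migrating carbon would have to keep partial bonding to both ends of the unit. It reasoned that a four-membered arrangement should give poor overlap. The forecaster judged the lone pair on nitrogen to offer only partial relief, so a high barrier was expected.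

B: And the look of the saddle point?

A: The forecaster assumed that the reactant would be the more stable side, since its conjugation should be given up in the product. From that the forecaster inferred a transition state that should look like the product. The new carbon-carbon bond was expected to be advanced, and the nitrogen-carbon bond was expected to be considerably stretched. The forecaster thought that in a tight four-centre arrangement neither partial bond could be very long.

B: Then take the geometry. Where does C5 stand at the saddle point?

A: The optimised saddle point has C9-C5 at 1.98 Å at the transition state, against C9-C5 at 1.52 Å at the product end of the path. On that distance, the blind forecast of 2.05 Å for C9-C5 at the transition state came out 0.07 Å too long, which counts as a hit.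

B: And the bond that C5 leaves?

A: It starts as N8-C5 at 1.37 Å at the reactant end of the path, and the calculation finds N8-C5 at 1.50 Å at the transition state. The forecast of 1.95 Å for N8-C5 came out 0.45 Å too long.

B: Lengths are one measure. What do the bond orders say?

A: A word on definitions: the bond orders are of Wiberg's kind, in the IAO basis and the charges are IAO charges, at B3LYP-D3(BJ)/def2-SVP. The saddle point shows C9-C5 with a bond order of 0.45 at the transition state and N8-C5 with a bond order of 0.87. In the unit between them stand N8-C2 with a bond order of 1.37 and C2-C9 with a bond order of 1.05.

B: How far along is each of the two bonds to C5?

A: In terms of progress, C9-C5 has made 46% of its change in bond order, while N8-C5 has made 27% of its change in bond order. On average the two forming and breaking bonds stand at 37% of their change in bond order.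

B: Which motion carries the molecule over the top?

A: The structure has a single imaginary frequency of 453i cm-1, and C9-C5 makes up 94% of the stretching of the two forming and breaking bonds in the imaginary mode.

B: That brings us to the place of the saddle point on the path.

A: Concerning its place, the blind forecast that the transition state would be late does not hold: the saddle point is early.

B: Does charge move on the carbon that receives C5?

A: The calculation has C9 with a charge of 0.08 e at the reactant end of the path and C9 with a charge of -0.02 e at the transition state.

B: Now the energies. Under which convention?

A: For these, what follows is electronic energy at M06-2X/def2-TZVP on geometries from B3LYP-D3(BJ)/def2-SVP in the gas phase wherever nothing else is named, with each barrier counted from the minimum at the reactant end of the path. Between the two ends lies a -6.0 kcal/mol reaction energy in electronic energy between the minima at the two ends of the path at M06-2X/def2-TZVP//B3LYP-D3(BJ)/def2-SVP in the gas phase. At this level, the forecaster's guess that the reactant would be the more stable side does not hold.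

B: And the climb?

A: One method yields a 53.5 kcal/mol barrier in electronic energy above the minimum at the reactant end of the path at ωB97M-V/def2-TZVP//B3LYP-D3(BJ)/def2-SVP in the gas phase. Beside it stands a 55.8 kcal/mol barrier in electronic energy above the minimum at the reactant end of the path at M06-2X/def2-TZVP//B3LYP-D3(BJ)/def2-SVP in the gas phase. As to the height, the blind forecast of 42.0 kcal/mol for the barrier in electronic energy above the minimum at the reactant end of the path at M06-2X/def2-TZVP//B3LYP-D3(BJ)/def2-SVP in the gas phase came out 13.8 kcal/mol too low.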